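Start with the drawing in front of you: `C/[C:4]([CH3:5])=[C:3](\c1ncco1)[CH:9]=[O:7]>>C[C:4](=[CH2:5])/[C:3](c1ncco1)=[CH:9]\[OH:7]`. What sits where? C4 carries two methyl groups, and one of them is C5 with its H5. C3 carries the aldehyde carbon C9 with O7, and it also carries the oxazol-2-yl ring, joined through the ring carbon between nitrogen and oxygen. The other member, `CC(=O)O[C:3]([CH:9]=[O:7])=[C:4](C)[CH3:5]`, has the acetoxy group on C3, joined through its oxygen. The rest of the molecule is unchanged.

What has to happen? H5 leaves C5 and lands on O7: H5-C5 breaks and H5-O7 forms. C5-C4 and C3-C9 each rise to a double bond, while C4-C3 and C9-O7 each drop to a single bond. So where is the change? C3 stands in the middle of the chain C5, C4, C3, C9, O7, and its group sits on neither atom that trades H5.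

What would you expect from the structures alone? The forecaster reasoned that H5 would be partly protonic on its way across and would leave negative character along the chain, including C3. A group that takes up charge by conjugation should then stabilize the transition state, and one that donates by conjugation should raise it. The forecaster judged the oxazol-2-yl ring to be a group of the first kind. The forecaster judged the acetoxy group to be of the second kind. The forecaster expected the oxazol-2-yl member to have the lower barrier and guessed a size for the gap.

Now the energies: the level is ωB97M-V/def2-TZVP//B3LYP-D3(BJ)/def2-SVP in the gas phase and the energies are given in electronic energy, unless something else is named; a barrier is counted from the reactant at its lowest located minimum. The blind forecast that the oxazol-2-yl member would have the lower barrier holds: the barrier in electronic energy above the reactant at its lowest located minimum at ωB97M-V/def2-TZVP//B3LYP-D3(BJ)/def2-SVP in the gas phase for the acetoxy member, 32.3 kcal/mol, is higher than that for the oxazol-2-yl member, 26.4 kcal/mol. As for the size of the gap, the blind forecast of 2.0 kcal/mol for the gap by which the oxazol-2-yl member would lie below the other, both barriers taken in electronic energy above the reactant at its lowest located minimum at ωB97M-V/def2-TZVP//B3LYP-D3(BJ)/def2-SVP in the gas phase, came out 3.9 kcal/mol too small.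

How do the two members stand, then, from one to the other? The barrier in electronic energy above the reactant at its lowest located minimum at ωB97M-V/def2-TZVP//B3LYP-D3(BJ)/def2-SVP in the gas phase of the oxazol-2-yl member lies 5.9 kcal/mol below that of the acetoxy member.

Now look inside each transition state. The charges are IAO charges and the bond orders are of Wiberg's kind, in the IAO basis, at B3LYP-D3(BJ)/def2-SVP. Take the bonds to H5 and the atoms they join, member against member: the two members are about the same in the share of its change in bond order that H5-O7 has made, the share of its change in bond order that H5-C5 has made, the charge on H5, the charge on C5 and the charge on O7, all at the transition state.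

And the balance between the two bonds within each member? At the transition state of the oxazol-2-yl member, H5-C5 and H5-O7 are about equally far along, and H5-C5 and H5-O7 are about equally far along at the transition state of the acetoxy member.

Where on the path does the saddle point stand? The transition state is central in both members.

Where does the step end? The reaction energy in electronic energy between the separate, relaxed molecules of the two sides at ωB97M-V/def2-TZVP//B3LYP-D3(BJ)/def2-SVP in the gas phase for the oxazol-2-yl member, 5.1 kcal/mol, is lower than that for the acetoxy member, 12.6 kcal/mol.

And the barriers at the geometry's own level? There, the barrier in electronic energy above the reactant at its lowest located minimum at B3LYP-D3(BJ)/def2-SVP in the gas phase for the acetoxy member, 29.0 kcal/mol, is higher than that for the oxazol-2-yl member, 23.8 kcal/mol.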